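`C=[C:2]1[N:6]=[NH+:3][C-:9](N)[CH2:5]1`

Five atoms carry all the change in this step: C2, N6, N3, C9 and C5, which make up the ring of `C=[C:2]1[N:6]=[NH+:3][C-:9](N)[CH2:5]1`. Around it, C2 holds a methylene group outside the ring and is singly bonded to N6. N3 bears a hydrogen and a formal positive charge. C9 bears an amino group and a formal negative charge, and C5 is the ring's methylene carbon, linking C9 to C2.

The product is the open chain `C=[C:2]=[N:6][NH:3][C:9](N)=[CH2:5]`. One ring bond, C5-C2, breaks. In the drawn structures C9-C5 rises to a double bond, N6-N3 drops to a single bond, and the formal charges on N3 and C9 are gone. C2 ends up doubly bonded on both sides, to its outer methylene and to N6.

How long is the breaking bond at the saddle point? The optimised geometries show C5-C2 measuring 1.54 Å at the reactant end of the path and C5-C2 measuring 2.12 Å at the transition state. The motion across the top belongs to a single imaginary frequency of 504i cm-1.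

How far has each bond of the ring come at that point? A word on definitions: the bond orders are of Wiberg's kind, in the IAO basis and the charges are IAO charges. The breaking bond appears as C5-C2 with a bond order of 0.46 at the transition state, and C5-C2 has made 56% of its change in bond order. Its neighbours appear as C9-C5 with a bond order of 1.34, N3-C9 with a bond order of 1.25 and N6-C2 with a bond order of 1.64.

Where does the electron density of the opening bond go? On the methylene carbon the analysis places -0.30 e on C5 at the reactant end of the path and -0.41 e on C5 at the transition state. The other end of the bond carries 0.10 e on C2 at the reactant end of the path and 0.11 e on C2 at the transition state.

Does the ring open in one go, and where on the way does the top lie? According to the computed path, the path has a single stage, and the transition state is central.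

What does the opening cost, and where does it end? For the energies, the level is B3LYP-D3(BJ)/def2-SVP in the gas phase and the energies are given in electronic energy, unless something else is named; a barrier is counted from the minimum at the reactant end of the path. The ring opening comes with a barrier in electronic energy above the minimum at the reactant end of the path at B3LYP-D3(BJ)/def2-SVP in the gas phase that comes to 27.6 kcal/mol. For the open chain the calculation gives a reaction energy in electronic energy between the minima at the two ends of the path at B3LYP-D3(BJ)/def2-SVP in the gas phase that comes to 8.0 kcal/mol.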